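`Clc1ccccc1/[CH:8]=[S+:6]/[O-:2].CS[CH:4]=[CH2:3]>>CS[C@H:4]1[C@H:8](c2ccccc2Cl)[S:6][O:2][CH2:3]1`

`Fc1c(F)c(F)c(/[CH:8]=[S+:6]/[O-:2])c(F)c1F.CS[CH:4]=[CH2:3]>>CS[C@H:4]1[C@H:8](c2c(F)c(F)c(F)c(F)c2F)[S:6][O:2][CH2:3]1`

Taken from left to right as drawn, the one reaction is a 1,3-dipolar cycloaddition of a sulfine (a thiocarbonyl oxide) to an alkene and so is the other.

The single change between the two structures is the group on C8: a 2-chlorophenyl group in the 2-chlorophenyl member, a pentafluorophenyl group in the pentafluorophenyl member. On the left-hand side of each reaction stand two molecules. One is the sulfine, in which C8 is double-bonded to S6 and S6 carries O2, with a formal positive charge on S6 and a formal negative charge on O2. The other is the alkene, in which C4 is double-bonded to C3 and C4 carries a methylthio group. The right-hand side holds one neutral molecule, a saturated ring of five atoms running C8, S6, O2, C3, C4 and back to C8. In both reactions two bonds form that the left-hand side lacks: C8-C4 and O2-C3. C8-S6 drops to a single bond, and C4-C3 drops to a single bond. No bond is drawn as lost altogether, and the two formal charges are gone on the right-hand side. The changed group is bonded directly to C8 on each side, an atom whose bonds change: on the left-hand side it stands on the double-bonded carbon of the sulfine, on the right-hand side on the ring carbon between S6 and C4. The halogen atoms of either group stand on its phenyl ring, further off.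

Reaction energies are ranked with their signs, the more negative being the lower, and not ranked at 1.0 kcal/mol or less apart; gas phase and electronic energy are common to the four reaction energies; either member's reaction energy is a difference between the separate, relaxed molecules of the two sides: right-hand side less left-hand side; the structures of reactants and products were optimised once, at B3LYP-D3(BJ)/def2-SVP, and both levels use them.

For the reaction energy at B3LYP-D3(BJ)/def2-SVP the calculation returns -42.3 kcal/mol for the 2-chlorophenyl member and -39.5 kcal/mol for the pentafluorophenyl member: a difference of 2.8 kcal/mol, and the 2-chlorophenyl member lies lower.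

The reaction energies at B3LYP-D3(BJ)/def2-TZVP are -24.9 kcal/mol (the 2-chlorophenyl member) and -21.7 kcal/mol (the pentafluorophenyl member); the two differ by 3.2 kcal/mol, with the 2-chlorophenyl member the lower.

The difference, the pentafluorophenyl member's reaction energy less the 2-chlorophenyl member's, is what a formal exchange would cost or give: the pentafluorophenyl member's reaction forwards together with the 2-chlorophenyl member's backwards.

The step from B3LYP-D3(BJ)/def2-SVP to B3LYP-D3(BJ)/def2-TZVP changes the reaction energy of the 2-chlorophenyl member by +17.4 kcal/mol and that of the pentafluorophenyl member by +17.8 kcal/mol; that takes the difference from +2.8 kcal/mol to +3.2 kcal/mol: a change of 0.4 kcal/mol.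

Within the class (480 counted pairs from 376 reactions), this change of level shifts a reaction energy by 18.3 kcal/mol and the difference within a pair by 0.6 kcal/mol, median sizes; in eight pairs out of ten the difference changes by at most 1.5 kcal/mol; of 374 pairs with a lower member at B3LYP-D3(BJ)/def2-SVP, that member is still the lower at B3LYP-D3(BJ)/def2-TZVP in 329, the other one in 2, and the call is too close in 43; this pair was itself counted.

For a pair of the class that was not counted, the difference at B3LYP-D3(BJ)/def2-TZVP can be put equal to the one at B3LYP-D3(BJ)/def2-SVP, a rule that is off by 1.5 kcal/mol or less eight times out of ten; in 329 of the 374 ranked pairs the lower member stays the same; for a single reaction energy the median shift is 18.3 kcal/mol, two times the difference's 0.6 kcal/mol or more; whether either level is right in itself, these counts do not say.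

The rule, applied to this pair, misses by 0.4 kcal/mol, within the 1.5 kcal/mol allowed; at B3LYP-D3(BJ)/def2-SVP as at B3LYP-D3(BJ)/def2-TZVP, the lower reaction energy belongs to the 2-chlorophenyl member.

How often such an estimate holds was counted on some computed cases of the class; for further cases it may hold less often.

B3LYP-D3(BJ)/def2-TZVP puts the reaction energies too high: on the same geometries ωB97M-V/def2-TZVP gives -36.0 kcal/mol for the 2-chlorophenyl member and -32.9 kcal/mol for the pentafluorophenyl member.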